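Take this step and begin with the groups that sit on its reacting atoms: `C[CH3:6].[H]/N=[CH:2]\[NH:1]N(C)C>>CN(C)[NH2:1].[H]/N=[CH:2]\[CH2:6]C`. In this step, as in every member of its class, a carbon-carbon bond forms, a hydrogen-nitrogen bond forms, a carbon-hydrogen bond breaks and a carbon-nitrogen bond breaks; the members are steps that start from two molecules, all from a public data set and recomputed here. The sorting looks at the changing bonds and at which of them share an atom, at nothing beyond in the molecules; the members hold up to 10 non-hydrogen atoms.

What do you have on one side? Ethane, `C[CH3:6]`. Both of its carbons are drawn alike, and the label C6 marks the reacting one. C6 carries a methyl group, H6 and two further hydrogens. On the other side stands `[H]/N=[CH:2]\[NH:1]N(C)C`. Which atoms react there? C2 and N1, neighbours joined by a single bond. C2 carries one hydrogen and a double bond to an imine nitrogen, which bears a hydrogen of its own. N1 carries one hydrogen and a single bond to a second nitrogen, and that nitrogen bears two methyl groups. What must happen to these atoms? C6-H6 breaks and C2-N1 breaks; C6-C2 forms and N1-H6 forms. At the saddle point you can count C6, H6, N1 and C2 as a ring of four atoms. And what is new in the products? In `[H]/N=[CH:2]\[CH2:6]C`, C2 bears an ethyl group, joined through C6, in place of N1. In `CN(C)[NH2:1]`, N1 bears the former H6 beside its own hydrogen and the nitrogen with the two methyl groups.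

The two barriers are taken from the separated molecules; one level serves throughout, B3LYP-D3(BJ)/def2-SVP in the gas phase, for geometries and harmonic frequencies too; in this class two molecules meet at the saddle point. Zero-point energy is what a molecule's vibrations keep at absolute zero; a barrier takes in its change from starting point to saddle point. A correction of -2.1 kcal/mol leads from this step's barrier of 85.6 kcal/mol in electronic energy to 83.5 kcal/mol with zero-point energy. 130 steps counted for the class: a median correction of -1.6 kcal/mol, four in five between -2.6 kcal/mol and -0.4 kcal/mol; this step's correction lies inside that range. A margin of 1.2 kcal/mol around the electronic barrier less 1.6 kcal/mol took in at least four in five of these steps: keep it for a further step. The rule's answer for this step is 84.0 kcal/mol, the calculated barrier 83.5 kcal/mol; they part by 0.5 kcal/mol: inside the margin.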